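A: Start with the chain as drawn, `O=[C:1](C[CH:6]=[O:9])[CH:8](O)[OH:4]`. C1 is a ketone carbon. On one side it carries C8, which bears two hydroxyl groups, one of them O4 with H4. On the other side a methylene group leads to the aldehyde carbon C6 with its oxygen O9.

B: And the products?

A: `[O:4]=[CH:8]O` and `O=[C:1]1C[CH:6]1[OH:9]`. C8-C1 breaks, and C8 leaves with both oxygens. O4-H4 breaks and O9-H4 forms, so H4 moves from the diol to the aldehyde oxygen. C1-C6 forms, so a three-membered ring of C1, the methylene carbon and C6 closes. C8-O4 rises to a double bond, and C6-O9 drops to a single bond.

B: What ring do the reacting atoms make at the saddle point?

A: Six atoms: H4, O4, C8, C1, C6, O9.

B: What would one expect from the structures alone?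

A: The forecaster reasoned that the proton shift and the carbon-carbon cleavage should be the easy parts, since C8 ends up in a carboxylic acid. It expected the ring closure to be the costly part. The forecaster argued that the closure would have to be close to complete at the saddle point, so it expected a late transition state. It also expected O4-H4 to stretch before C1-C6 contracts. The forecaster concluded that the path would run in two stages, proton transfer and cleavage and then closure. For the height, the forecaster thought of an unassisted gas-phase process and guessed a value accordingly.

B: Then let us walk the path. Conventions, please.

A: For the energies, what follows is electronic energy at B3LYP-D3(BJ)/def2-SVP in the gas phase wherever nothing else is named, with each barrier counted from the minimum at the reactant end of the path. For the bonds, bond orders are Wiberg bond orders in the IAO basis and charges are IAO charges.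

B: Take a point on the way up and look at all four bonds of the ring.

A: There, 49% into the stretch of the path in which the bonds change, the electronic energy at B3LYP-D3(BJ)/def2-SVP in the gas phase stands at 48.2 kcal/mol above the minimum at the reactant end of the path; C1-C6 is 1.99 Å long (bond order 0.16), O9-H4 is 1.48 Å long (0.17), C8-C1 is 2.02 Å long (0.61), O4-H4 is 1.00 Å long (0.70).

B: Where is the top?

A: In the calculation the transition state lies at 68% of the stretch of the path in which the bonds change. The proton sits between its two oxygens there: at the transition state, O4-H4 and O9-H4 are about equally far along.

B: How does that position count?

A: On the character of the saddle point, the blind forecast that the transition state would be late does not hold: judged by how far the bond changes have come, the transition state is central.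

B: Next look near the product end, at the new ring bond and at the distance of C8 from C1.

A: At that end, 98% into the stretch of the path in which the bonds change, the electronic energy at B3LYP-D3(BJ)/def2-SVP in the gas phase stands at 45.2 kcal/mol above the minimum at the reactant end of the path; C1-C6 is 1.62 Å long (bond order 0.83), O9-H4 is 0.98 Å long (0.74), C8-C1 is 2.45 Å long (0.05), O4-H4 is 1.60 Å long (0.12).

B: Do the bonds change one by one?

A: The midpoints can be given for the pair in question: O4-H4 is half changed at 66% of the stretch of the path in which the bonds change, and C1-C6 is half changed at 69% of that stretch. As to the sequence, the blind forecast that O4-H4 would change before C1-C6 along the path stays open: the calculation does not settle it.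

B: And the profile as a whole?

A: The forecast that the path would run in two stages does not hold: the path has a single stage.

B: How high is the climb, finally?

A: The path's own top corresponds to a barrier of 63.7 kcal/mol in electronic energy above the minimum at the reactant end of the path at B3LYP-D3(BJ)/def2-SVP in the gas phase. A single-point energy on the same geometries yields a barrier of 69.3 kcal/mol in electronic energy above the minimum at the reactant end of the path at ωB97M-V/def2-TZVP//B3LYP-D3(BJ)/def2-SVP in the gas phase.

B: And the height set against the forecast?

A: Here the blind forecast of 48.0 kcal/mol for the barrier in electronic energy above the minimum at the reactant end of the path at B3LYP-D3(BJ)/def2-SVP in the gas phase was 15.7 kcal/mol too low.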